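In `CO[C:6]1=[CH:5][C:9](=O)[C@H:4]1c1ccco1>>CO/[C:6]([CH:5]=[C:9]=O)=[CH:4]\c1ccco1`, a methoxy group sits on C6, a furan ring sits on C4 through the carbon next to the furan oxygen, and a carbonyl oxygen sits on C9; C4 and C5 each carry one hydrogen. As drawn, from left to right, this step is an electrocyclic ring opening of a cyclobutenone to a vinylketene. The molecule on the left is a four-membered carbocycle with one ketone and one ring double bond, and the furan ring stands on it as a substituent. Within that ring, C5-C6 is the double bond, C9 stands between C5 and C4, and C4 is a stereocentre joined to C6. The molecule on the right has the furan ring as its one ring: a chain runs from C4 through C6 and C5 to C9 and its oxygen. C9-C4 breaks, and no new bond appears between atoms that were apart. C4-C6 rises to a double bond, C9-C5 rises to a double bond, and C5-C6 drops to a single bond. C9, the ketene carbon of the product, is doubly bonded to both C5 and its oxygen. The stereocentre at C4 is gone, and the methoxy group and the furan ring are drawn on the same side of C4-C6. Each reaction energy is taken between the minima at the two ends of the path; only the level of the energy changes: the geometries are those of B3LYP-D3(BJ)/def2-SVP; electronic energies in the gas phase are used throughout. At M06-2X/def2-TZVP this step's reaction energy is 0.8 kcal/mol; at ωB97M-V/def2-TZVP it is 3.5 kcal/mol: a shift of +2.7 kcal/mol. Among the 127 steps counted for this class, the median shift is +2.6 kcal/mol and eight of ten fall between +2.1 kcal/mol and +3.4 kcal/mol; this step is among those counted and lies inside that span. As to a further step of the class, the class's rule gives its reaction energy at ωB97M-V/def2-TZVP as the one at M06-2X/def2-TZVP plus 2.6 kcal/mol, usually to within 0.8 kcal/mol (how far the span above reaches from its median); the margin is on the shift between the two levels alone, not on how accurate either level is. Worked on this step, 0.8 kcal/mol plus 2.6 kcal/mol makes 3.4 kcal/mol, against 3.5 kcal/mol at ωB97M-V/def2-TZVP; 0.1 kcal/mol apart, inside the margin.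

How often such an estimate holds was counted on some computed cases of the class; for further cases it may hold less often.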